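Question: for the cycloaddition `CC(=O)[C:5]#[N+:3][O-:7].CO/[CH:1]=[CH:4]/C=O>>CO[C@H:1]1[C:5](C(C)=O)=[N:3][O:7][C@@H:4]1C=O`, how does the computed barrier differ from one level of theory to another on one set of optimised geometries?

The bonds change among five atoms: C1 and C4 of the alkene, and C5, N3 and O7 of the other partner, and at the saddle point these reacting atoms form a ring of five. The one partner, `CC(=O)[C:5]#[N+:3][O-:7]`, carries an acetyl group on C5, a formal positive charge on N3 and a formal negative charge on O7. The other partner, `CO/[CH:1]=[CH:4]/C=O`, carries a methoxy group on C1 and an aldehyde group on C4. Two bonds form: C5-C1 forms and O7-C4 forms. The triple bond C5-N3 drops to a double bond, and C1-C4 drops to a single bond. The product `CO[C@H:1]1[C:5](C(C)=O)=[N:3][O:7][C@@H:4]1C=O` keeps the methoxy group on C1, the aldehyde group on C4 and the acetyl group on C5.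

The saddle point and the minima on both sides were optimised at B3LYP-D3(BJ)/def2-SVP in the gas phase; each of the other four levels is a single point on those geometries. What does each of these levels do to the barrier, and how high does the barrier then stand? What does each give for the reaction energy?

A convention comes before any number: unless something else is named, an energy here is an electronic energy at B3LYP-D3(BJ)/def2-SVP in the gas phase, and a barrier is counted from the separated molecules.

The shifts are taken in the order of the level names, beginning with the one that keeps the exchange-correlation part of the geometry's own level. Set against B3LYP-D3(BJ)/def2-SVP, B3LYP-D3(BJ)/6-31G(d)//B3LYP-D3(BJ)/def2-SVP lowers the barrier, counted from the separated molecules, by 1.5 kcal/mol, both in electronic energy in the gas phase. Next come the two levels that share a second name. Set against B3LYP-D3(BJ)/def2-SVP, M06-2X/6-31G(d)//B3LYP-D3(BJ)/def2-SVP raises the barrier, counted from the separated molecules, by 4.5 kcal/mol, both in electronic energy in the gas phase. Set against B3LYP-D3(BJ)/def2-SVP, M06-2X/6-311+G(d,p)//B3LYP-D3(BJ)/def2-SVP raises the barrier, counted from the separated molecules, by 6.9 kcal/mol, both in electronic energy in the gas phase. One level remains. Set against B3LYP-D3(BJ)/def2-SVP, ωB97X-D/def2-TZVP//B3LYP-D3(BJ)/def2-SVP raises the barrier, counted from the separated molecules, by 8.7 kcal/mol, both in electronic energy in the gas phase.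

Now the reaction energies, in the same order. The geometry's own level yields a reaction energy in electronic energy between the separate, relaxed molecules of the two sides at B3LYP-D3(BJ)/def2-SVP in the gas phase that comes to -33.0 kcal/mol. The single points then supply a reaction energy in electronic energy between the separate, relaxed molecules of the two sides at B3LYP-D3(BJ)/6-31G(d)//B3LYP-D3(BJ)/def2-SVP in the gas phase that comes to -36.5 kcal/mol. After that stands a reaction energy in electronic energy between the separate, relaxed molecules of the two sides at M06-2X/6-31G(d)//B3LYP-D3(BJ)/def2-SVP in the gas phase that comes to -44.3 kcal/mol. The fourth entry is a reaction energy in electronic energy between the separate, relaxed molecules of the two sides at M06-2X/6-311+G(d,p)//B3LYP-D3(BJ)/def2-SVP in the gas phase that comes to -40.1 kcal/mol. The fifth is a reaction energy in electronic energy between the separate, relaxed molecules of the two sides at ωB97X-D/def2-TZVP//B3LYP-D3(BJ)/def2-SVP in the gas phase that comes to -34.9 kcal/mol.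

The barriers themselves complete the answer: on the geometries optimised at B3LYP-D3(BJ)/def2-SVP, the saddle point's and those of the minima on both sides, the barrier in electronic energy above the separated molecules in the gas phase comes to 8.9 kcal/mol at B3LYP-D3(BJ)/def2-SVP, 7.4 kcal/mol at B3LYP-D3(BJ)/6-31G(d), 15.8 kcal/mol at M06-2X/6-311+G(d,p), 13.4 kcal/mol at M06-2X/6-31G(d) and 17.5 kcal/mol at ωB97X-D/def2-TZVP.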